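`C[Si](C)(C)C[C@@H:7]1[CH:6]=[CH:8][CH2:5][O:9][S@:2]1=O>>C[Si](C)(C)C/[CH:7]=[CH:6]/[CH:8]=[CH2:5].O=[S:2]=[O:9]`

`CC(=O)c1ccc([C@H:7]2[CH:6]=[CH:8][CH2:5][O:9][S@@:2]2=O)cc1>>CC(=O)c1ccc(/[CH:7]=[CH:6]/[CH:8]=[CH2:5])cc1.O=[S:2]=[O:9]`

Read from left to right, both reactions drawn here are of one class: each is a retro-hetero-Diels-Alder loss of sulfur dioxide from a sultine to a diene.

One change separates the two drawings: the group on C7 is a (trimethylsilyl)methyl group in the (trimethylsilyl)methyl member and a 4-acetylphenyl group in the 4-acetylphenyl member. Everything else in the reactants is common to both. Each reactant is a sultine, a ring of six atoms that runs S2, C7, C6, C8, C5, O9 and back to S2. S2 also carries a doubly bonded oxygen outside the ring. C6 and C8 share the ring's carbon-carbon double bond, C5 is a methylene group bonded to O9, and C7 bears one hydrogen plus the varied group.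

Note for later, same in both members: two ring bonds break, C7-S2 and C5-O9. C7-C6 rises to a double bond, C8-C5 rises to a double bond, C6-C8 drops to a single bond, and O9-S2 rises to a double bond.

The varied group sits directly on a reacting atom: C7 is one end of the breaking C7-S2 bond. In the (trimethylsilyl)methyl member, a methylene carbon links C7 to a silicon bearing three methyl groups. In the 4-acetylphenyl member, a benzene ring carbon is bonded to C7, and the acetyl group stands para to that carbon.

The products are sulfur dioxide, built from S2, O9 and the outer oxygen, and a diene with the varied group on C7, the C7-C6 double bond drawn trans, and C5 as the terminal methylene.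

Every barrier below is an electronic energy in the gas phase; which barrier is the lower is said only for gaps over 1.0 kcal/mol; one set of geometries, from B3LYP-D3(BJ)/def2-SVP, serves both levels; the zero of both barriers is the reactant at its lowest located minimum.

The barriers at B3LYP-D3(BJ)/def2-SVP are 19.2 kcal/mol for the (trimethylsilyl)methyl member and 17.3 kcal/mol for the 4-acetylphenyl member, a gap of 1.9 kcal/mol with the 4-acetylphenyl member as the lower.

At ωB97M-V/def2-TZVP the barrier is 24.8 kcal/mol for the (trimethylsilyl)methyl member and 25.4 kcal/mol for the 4-acetylphenyl member, a gap of 0.6 kcal/mol: too close to call.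

From B3LYP-D3(BJ)/def2-SVP to ωB97M-V/def2-TZVP the (trimethylsilyl)methyl member's barrier moves by +5.6 kcal/mol and the 4-acetylphenyl member's by +8.1 kcal/mol: the gap (the 4-acetylphenyl member's barrier less the (trimethylsilyl)methyl member's) goes from -1.9 kcal/mol to +0.6 kcal/mol and so moves by 2.5 kcal/mol.

Over 240 counted pairs, made of 221 reactions of this class, a barrier's move has a median size of 5.6 kcal/mol, a gap's move one of 0.4 kcal/mol, and eight of ten gaps move by no more than 1.2 kcal/mol; where the gap is called at B3LYP-D3(BJ)/def2-SVP, in 117 pairs, the order holds at ωB97M-V/def2-TZVP in 87, turns in 1 and is too close to call in 29; the count holds this pair too.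

When a further pair of the class is taken up, what the gap is at B3LYP-D3(BJ)/def2-SVP serves as the estimate at ωB97M-V/def2-TZVP, and 1.2 kcal/mol is what eight of ten keep within; against a gap's 0.4 kcal/mol, a barrier's own median move is 5.6 kcal/mol: twice as much or more; these numbers leave aside how near either level comes to the truth.

The gap of this pair moves by 2.5 kcal/mol, which lies beyond the 1.2 kcal/mol of eight in ten; the 4-acetylphenyl member has the lower barrier at B3LYP-D3(BJ)/def2-SVP; at ωB97M-V/def2-TZVP the two are too close to call.

How often such an estimate holds was counted on some computed cases of the class; for further cases it may hold less often.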